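`[CH:9]#[N+:2][CH2-:6].Fc1ccccc1[C:1]#[CH:3]>>Fc1ccccc1[C:1]1=[CH:3][CH:9]=[N:2][CH2:6]1`

`c1ccc([C:9]#[N+:2][CH2-:6])cc1.Fc1ccccc1[C:1]#[CH:3]>>Fc1ccccc1[C:1]1=[CH:3][C:9](c2ccccc2)=[N:2][CH2:6]1`

Read from left to right, both reactions drawn here are of one class: each is a 1,3-dipolar cycloaddition of a nitrile ylide to an alkyne.

The single change between the two structures stands on C9: the hydrogen member has a hydrogen atom on this carbon, the phenyl member a phenyl ring bonded through one of its ring carbons. C9 is itself a reacting atom: the changed group sits directly on a carbon that gains a bond, to C3. In both members the nitrile ylide is a chain of three atoms, with C9 at one end, triply bonded to N2, which bears a formal positive charge; N2 is singly bonded to C6, a methylene end with a formal negative charge. The alkyne is the same in both members: a terminal alkyne whose C3 bears hydrogen and whose C1 bears a benzene ring, with a fluorine atom on the ring carbon next to the point of attachment. No bond breaks as drawn. Two new bonds form: C9-C3 and C6-C1. C3-C1 is a triple bond in the alkyne and a double bond in the product, and the carbon-nitrogen triple bond of the ylide appears in the product as a double bond. Each product holds one new five-membered ring. This ring runs from C1 through C3, C9, N2 and C6 back to C1, with the fluorine-bearing benzene ring on C1 and, in the phenyl member, the phenyl ring on C9.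

For either member a barrier is the height above the separated molecules; one set of geometries, from B3LYP-D3(BJ)/def2-SVP, serves both kinds of energy, and the harmonic frequencies come from there too; all barriers here come from one level, B3LYP-D3(BJ)/def2-SVP, in the gas phase; gaps of 1.0 kcal/mol or less are left uncalled; zero-point-corrected means that the zero-point energy of the harmonic vibrations is added to the electronic energy. In electronic energy the calculation gives 4.7 kcal/mol for the hydrogen member and 3.2 kcal/mol for the phenyl member: the phenyl member has the lower one, by 1.5 kcal/mol. For the hydrogen member the barrier in the zero-point-corrected energy is 5.7 kcal/mol, for the phenyl member it is 3.7 kcal/mol; between the two lies a gap of 2.0 kcal/mol, the phenyl member being the lower. The change from electronic energy to the zero-point-corrected energy moves the hydrogen member's barrier by +1.0 kcal/mol and the phenyl member's by +0.5 kcal/mol; the phenyl member's barrier less the hydrogen member's makes a gap of -1.5 kcal/mol before the change and of -2.0 kcal/mol after, a move of 0.5 kcal/mol. For the 136 pairs counted in this class, which 153 reactions make up, a gap moves by 0.2 kcal/mol in the median where a barrier moves by 0.9 kcal/mol (sizes alone), and by 0.4 kcal/mol or less in eight pairs of ten; 99 of the pairs have a gap that is called in electronic energy: in the zero-point-corrected energy the order is kept in 94 of these, turned round in none and too close to call in 5; this pair is among those counted. When a further pair of the class is taken up, the gap in the zero-point-corrected energy is usually found within 0.4 kcal/mol of the gap in electronic energy; the barriers themselves move at least twice as far: 0.9 kcal/mol in the median against 0.2 kcal/mol; these numbers are on the change of the kind of energy alone, not on how true the harmonic treatment is. With 0.5 kcal/mol, the move of this pair's gap lies beyond the 0.4 kcal/mol that eight of ten keep; the order of the two holds, with the phenyl member the lower in electronic energy as in the zero-point-corrected energy.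

How often such an estimate holds was counted on some computed cases of the class; for further cases it may hold less often.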